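As drawn, `[CH:2]#[N+:1][O-:9]` is a chain of three heavy atoms: the carbon C2 carries one hydrogen, the nitrogen N1 bears the formal positive charge, and the oxygen O9 bears the formal negative charge. Its partner `[CH2:6]=[C:3](Br)C(=O)OC` has an alkene whose two ends are unlike. C3 carries both a bromine atom and the methyl ester group, while C6 is an unsubstituted methylene end. In the product `COC(=O)[C@:3]1(Br)[CH:2]=[N:1][O:9][CH2:6]1` the bromine and the ester group still sit on C3, which has become a stereocentre within a ring of five atoms as drawn.

Two new bonds are needed. C2-C3 forms at the substituted alkene carbon. O9-C6 forms at the methylene end. C3-C6 drops to a single bond, and the triple bond drawn between C2 and N1 becomes a double bond in the product. At the saddle point the reacting atoms form a ring of five atoms, and the ester carbonyl group is s-cis to the reacting C3-C6 double bond.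

How high is the climb to this saddle point, and how does the number depend on the level at which it is evaluated? The conventions come before any energy: the level is B3LYP-D3(BJ)/def2-SVP in the gas phase and the energies are given in electronic energy, unless something else is named; a barrier is counted from the separated molecules. The saddle point and the minima on both sides were optimised there, and each further level is a single point on those geometries.

The shifts are taken one level at a time. With the dispersion-free variant, going from B3LYP-D3(BJ)/def2-SVP to B3LYP/6-31G(d)//B3LYP-D3(BJ)/def2-SVP, in electronic energy in the gas phase, raises the barrier, counted from the separated molecules, by 4.5 kcal/mol. For the next level, going from B3LYP-D3(BJ)/def2-SVP to ωB97M-V/def2-TZVP//B3LYP-D3(BJ)/def2-SVP, in electronic energy in the gas phase, raises the barrier, counted from the separated molecules, by 4.0 kcal/mol. Finally, going from B3LYP-D3(BJ)/def2-SVP to ωB97X-D/def2-TZVP//B3LYP-D3(BJ)/def2-SVP, in electronic energy in the gas phase, raises the barrier, counted from the separated molecules, by 6.7 kcal/mol.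

What, then, are the barriers themselves? In the same order of levels, on the geometries optimised at B3LYP-D3(BJ)/def2-SVP, the saddle point's and those of the minima on both sides, the barrier in electronic energy above the separated molecules in the gas phase comes to 10.6 kcal/mol at B3LYP-D3(BJ)/def2-SVP, 15.1 kcal/mol at B3LYP/6-31G(d), 14.5 kcal/mol at ωB97M-V/def2-TZVP and 17.3 kcal/mol at ωB97X-D/def2-TZVP.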